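`CO[C:7]1=[CH:5][CH:1]=[CH:2]C1.FC[CH:3]=[O:9]`

Which quantity changes along with the barrier when the group on C7 of a cyclopentadiene ring is varied in the ring's cycloaddition to the aldehyde `[O:9]=[CH:3]CF`?

The one position that varies is C7, a ring carbon of the diene, and four groups are tried there: methoxy in `CO[C:7]1=[CH:5][CH:1]=[CH:2]C1`, methyl in `C[C:7]1=[CH:5][CH:1]=[CH:2]C1`, ethyl in `CC[C:7]1=[CH:5][CH:1]=[CH:2]C1` and chloro in `Cl[C:7]1=[CH:5][CH:1]=[CH:2]C1`. The five-membered ring is otherwise the same in all four: C7 is double-bonded to C5, C5 is joined to C1, C1 is double-bonded to C2, and a methylene carbon links C2 back to C7. The aldehyde partner stays the same throughout; its carbon C3 bears a fluoromethyl group and is double-bonded to O9.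

For the methoxy member the reaction as drawn is `CO[C:7]1=[CH:5][CH:1]=[CH:2]C1.FC[CH:3]=[O:9]>>CO[C@:7]12C[C@H:2]([CH:1]=[CH:5]1)[C@H:3](CF)[O:9]2`, and the other three run the same way with their own group on C7. Two bonds form, C2-C3 and C7-O9, and no atom leaves either molecule. C3-O9 drops to a single bond, C5-C7 drops to a single bond, C2-C1 drops to a single bond, and C1-C5 rises to a double bond. At the transition state of each member the reacting atoms form a ring of six atoms: C1, C2, C3, O9, C7 and C5. In the methoxy product, `CO[C@@:7]12[CH:5]=[CH:1][C@@H:2](C1)[C@H:3](CF)[O:9]2`, C7 carries the varied group, O9, C5 and the methylene carbon.

The group that varies sits directly on a reacting atom: C7, the carbon that takes up O9. By the atom bound to C7 the members fall into three sets: methyl and ethyl attach through carbon, methoxy through oxygen, chloro through chlorine. Ethyl differs from methyl by one extra methylene carbon in the chain. What is open is how high each barrier stands and which other quantity changes from member to member along with it.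

The height of the climb comes first. Unless something else is named, an energy here is an electronic energy at ωB97M-V/def2-TZVP on geometries from B3LYP-D3(BJ)/def2-SVP in the gas phase and a barrier is counted from the separated molecules. In rising order of the barrier in electronic energy above the separated molecules at ωB97M-V/def2-TZVP//B3LYP-D3(BJ)/def2-SVP in the gas phase: the methoxy member, 10.0 kcal/mol; the methyl member, 13.2 kcal/mol, and the ethyl member, 13.4 kcal/mol, about the same; the chloro member, 16.2 kcal/mol. The four barriers cover a range of 6.2 kcal/mol between the lowest and the highest value of the barrier in electronic energy above the separated molecules at ωB97M-V/def2-TZVP//B3LYP-D3(BJ)/def2-SVP in the gas phase in the series.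

Does the reaction energy of the whole step change from group to group along with the barrier? In rising order of the reaction energy in electronic energy between the separate, relaxed molecules of the two sides at ωB97M-V/def2-TZVP//B3LYP-D3(BJ)/def2-SVP in the gas phase: the methoxy member, -17.2 kcal/mol, and the ethyl member, -17.1 kcal/mol, and the methyl member, -17.0 kcal/mol, about the same; the chloro member, -15.6 kcal/mol.

Then the geometry of the saddle point. How long is the carbon-carbon contact C2-C3 there? The optimised structures have C2-C3 measuring 1.91 Å at the transition state of the methoxy member and C2-C3 measuring 1.94 Å at the transition state of the methyl member. The remaining pair has C2-C3 measuring 1.95 Å at the transition state of the ethyl member and C2-C3 measuring 1.92 Å at the transition state of the chloro member.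

The next questions concern bond orders and charges. Bond orders are Wiberg bond orders in the IAO basis and charges are IAO charges, at B3LYP-D3(BJ)/def2-SVP. How evenly do the two new bonds change in each member, and which of them has come further? In rising order of the synchronicity at the transition state: the methoxy member, 0.61; the chloro member, 0.72, and the methyl member, 0.74, and the ethyl member, 0.75, about the same. At the transition state of the methoxy member, C2-C3 is further along than C7-O9. At the transition state of the ethyl member, C2-C3 is further along than C7-O9. At the transition state of the methyl member, C7-O9 is less advanced than C2-C3, and at the transition state of the chloro member, C7-O9 is less advanced than C2-C3.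

How much of the change in bond order has been reached at that point of the path? On average the two forming bonds stand at 40% of their change in bond order at the transition state of the methoxy member, while on average the two forming bonds stand at 43% of their change in bond order at the transition state of the methyl member. On average the two forming bonds stand at 43% of their change in bond order at the transition state of the ethyl member, and on average the two forming bonds stand at 43% of their change in bond order at the transition state of the chloro member. Where each saddle point stands on the path is the next thing to ask. The transition state of the methoxy member is early. The transition state of the methyl member is central, the transition state of the ethyl member is central and the transition state of the chloro member is central.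

Last come the two atoms of the new carbon-oxygen bond, and O9 is taken up by the carbon that bears the varied group. What charge does O9 carry at the transition state? In rising order of the charge on O9 at the transition state: the methoxy member, -0.54 e; the ethyl member, -0.50 e, and the methyl member, -0.50 e, and the chloro member, -0.49 e, about the same. And what charge does C7 itself carry there? In rising order of the charge on C7 at the transition state: the chloro member, 0.10 e; the ethyl member, 0.16 e, and the methyl member, 0.16 e, about the same; the methoxy member, 0.32 e. Does the charge on C7 go along with the barrier here? Among the four members, in every pair that differs in both, the lower barrier in electronic energy above the separated molecules at ωB97M-V/def2-TZVP//B3LYP-D3(BJ)/def2-SVP in the gas phase goes with the more positive charge on C7 at the transition state.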